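`Clc1ccccc1-[c:4]1[n:6][n:7][n:1](-c2ccccc2)[n:2]1`

Two aryl groups sit on the ring of this tetrazole: C4, the one ring carbon, carries a phenyl ring with a chlorine on the position ortho to the point of attachment, and N1 carries an unsubstituted phenyl ring. The reaction as drawn is `Clc1ccccc1-[c:4]1[n:6][n:7][n:1](-c2ccccc2)[n:2]1>>Clc1ccccc1[C:4]#[N+:2][N-:1]c1ccccc1.[N:6]#[N:7]`. The step drawn here, read from left to right, is a loss of dinitrogen from a 2,5-disubstituted tetrazole to a nitrile imine.

Start with the reactant, `Clc1ccccc1-[c:4]1[n:6][n:7][n:1](-c2ccccc2)[n:2]1`. Its central ring has five atoms, which read round in the order C4, N6, N7, N1, N2, and four of them are nitrogen. C4 has N6 and N2 as its ring neighbours, and N1 stands between N7 and N2. N1 is the one ring nitrogen with a substituent; N2, N6 and N7 carry no group at all. The chlorine lies three bonds away from C4, out on the aryl ring, and it carries no label because none of its bonds changes.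

Two ring bonds break in this step: C4-N6 and N1-N7. These are the two bonds that tie the N6 and N7 pair to the rest of the ring, and with both gone that pair leaves as a separate molecule, `[N:6]#[N:7]`, with N7-N6 drawn as a triple bond. No bond is drawn between atoms that were apart in the reactant, and no hydrogen moves. The five-membered ring is gone, and one molecule has become two. What is new in the other product, `Clc1ccccc1[C:4]#[N+:2][N-:1]c1ccccc1`, is an open chain: C4-N2 is drawn as a triple bond, N2 bears a positive formal charge and N1 a negative one. C4 still bears the chlorinated aryl group, and N1 the phenyl group.

Electronic energies in the gas phase, barriers from the reactant at its lowest located minimum; both levels on geometries from B3LYP-D3(BJ)/def2-SVP. This step's barrier is 36.3 kcal/mol at B3LYP-D3(BJ)/def2-SVP and 45.6 kcal/mol at ωB97M-V/def2-TZVP: it moves by +9.3 kcal/mol. Among the 171 steps of its class computed alike the median move is +7.9 kcal/mol; between +7.0 kcal/mol and +9.0 kcal/mol lie eight of ten: this step lies over the upper end of that span. A next step of this class computed alike: its barrier at B3LYP-D3(BJ)/def2-SVP plus the class's median, give or take 1.1 kcal/mol, is what to expect at ωB97M-V/def2-TZVP: it held in eight of ten or more of these steps. For this step the sum is 44.2 kcal/mol and the barrier at ωB97M-V/def2-TZVP 45.6 kcal/mol: 1.4 kcal/mol apart, outside the allowance; without the median added the miss is 9.3 kcal/mol; this step is one of the 171 steps counted.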